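Boron and nitrogen sit side by side on the left of this drawing, and next to them stands a carbon-nitrogen double bond with a benzene ring on its nitrogen: `[BH3-:3][NH3+:5].COC(=O)c1ccc([N:8]=[CH2:7])cc1>>[BH2:3][NH2:5].COC(=O)c1ccc([NH:8][CH3:7])cc1`. As drawn, from left to right, this step is a transfer of two hydrogens from an amine borane to an imine.

The amine borane `[BH3-:3][NH3+:5]` has no carbon in it. B3 carries three hydrogens, among them H3, and N5 carries three hydrogens, among them H5. It is drawn with a negative formal charge on B3 and a positive formal charge on N5.

The imine `[CH2:7]=[N:8]c1ccc(C(=O)OC)cc1` is built on a six-membered benzene ring with two substituents opposite each other. One is the imine nitrogen N8. The other is a methyl ester group, joined to the ring through its carbonyl carbon. C7 is a methylene end, with two hydrogens and its double bond to N8. N8 carries the ring and that double bond, and it has no hydrogen as drawn.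

Four bonds to hydrogen change in this step. On the boron side, B3-H3 breaks and H3-C7 forms, a new bond to the methylene end. On the nitrogen side, H5-N5 breaks and H5-N8 forms, a new bond to the imine nitrogen. C7-N8 drops to a single bond.

On the right, `[CH3:7][NH:8]c1ccc(C(=O)OC)cc1` has a methyl group on N8, and N8 now bears the former H5. In `[BH2:3][NH2:5]`, B3 and N5 each bear two hydrogens, and the formal charges are gone.

Both barriers are electronic energies in the gas phase, counted from the complex of the two partners, on geometries from B3LYP-D3(BJ)/def2-SVP. Counted from the separated molecules this step's barrier at B3LYP-D3(BJ)/def2-SVP is 0.1 kcal/mol: the two first bind to a complex 12.7 kcal/mol below them, and it is from that complex that the climb to the saddle point starts; so the barriers here count from it. The depth of the complex is no sharp number here: in a double-zeta basis close partners borrow each other's basis functions, and that lowers both the complex and the transition state by a few kcal/mol against the separated molecules. From B3LYP-D3(BJ)/def2-SVP to ωB97M-V/def2-TZVP this step's barrier goes from 12.8 kcal/mol to 18.5 kcal/mol: by +5.7 kcal/mol. The class's own record, 55 steps computed alike: a median move of +3.9 kcal/mol, eight of ten from +2.9 kcal/mol to +5.0 kcal/mol: this step lies over the upper end of that span. What to allow for on a next step of this class computed alike: 1.1 kcal/mol around the barrier at B3LYP-D3(BJ)/def2-SVP with the class's median added, as in eight of ten or more of these steps. For this step the sum is 16.7 kcal/mol and the barrier at ωB97M-V/def2-TZVP 18.5 kcal/mol: 1.8 kcal/mol apart, outside the allowance; without the median added the miss is 5.7 kcal/mol; this step is one of the 55 steps counted.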